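A: The forecaster saw the structures, the bonds that change, the level and the medium; it saw no number of the calculation. The step as drawn is `O=[c:9]1[o:4][c:6](-c2ncco2)[n:3][s:1]1>>O=[C:9]=[O:4].c1coc([C:6]#[N+:3][S-:1])n1`.

B: As drawn, from left to right, this step is a loss of carbon dioxide from a 1,3,4-oxathiazol-2-one to a nitrile sulfide.

A: The ring on the left has five atoms: S1, N3, C6, O4 and C9. C9 carries the exocyclic oxygen and is joined to both S1 and O4. C6 is joined to O4 and N3, and it carries the oxazole ring, which is drawn alike on both sides.

B: Which bonds go, and which atoms leave as one molecule?

A: C6-O4 and S1-C9 break. C9 departs with O4 and the exocyclic oxygen, each on a double bond. The other product has a triple bond between C6 and N3, with a positive formal charge on N3 and a negative one on S1.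

B: What did the forecaster make of the height of the climb?

A: The forecaster reasoned that carbon dioxide would supply the driving force, while the other product would be a high-energy dipole. The forecaster thought that a ring giving up such a reactive dipole would need heating well above room temperature. The oxazole ring should lower the barrier slightly through conjugation with the forming carbon-nitrogen triple bond.

B: And the two breaking bonds?

A: The forecaster judged the sulfur-carbon bond to be the longer and softer of the pair. The forecaster pictured the carbonyl oxygen taking on cumulene character on the way to carbon dioxide. The carbon-oxygen bond was thought to be stretched appreciably but less in relative terms.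

B: What look did it give the transition state?

A: The forecaster assumed the step to be neither strongly exothermic nor strongly endothermic. The forecaster concluded that the transition state would be central, roughly midway along the path.

B: Now the calculation. What kind of point is the saddle, and how many stages does the path have?

A: The optimised saddle point has a single imaginary frequency of 471i cm-1, and along the path the bonds change in one stage. In that mode, C6-O4 makes up 61% of the stretching of the two breaking bonds in the imaginary mode, and S1-C9 makes up 39% of the stretching of the two breaking bonds in the imaginary mode.

B: How far does the carbon-oxygen bond stretch?

A: The calculation has a C6-O4 distance of 1.36 Å at the reactant end of the path and a C6-O4 distance of 1.99 Å at the transition state. The forecast of 1.95 Å for C6-O4 came out 0.04 Å too short, which counts as a hit.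

B: And the sulfur-carbon bond?

A: The optimised structures show an S1-C9 distance of 1.80 Å at the reactant end of the path and an S1-C9 distance of 2.25 Å at the transition state. The forecast of 2.30 Å for S1-C9 came out 0.05 Å too long, which counts as a hit. But the guess that the carbon-oxygen bond would be the less stretched of the two in relative terms does not hold.

B: Before any energy, what is the reference?

A: Barriers are counted from the reactant at its lowest located minimum; unless something else is named they are given in free energy (low modes after Grimme, 1 M), in the gas phase, at ωB97M-V/def2-TZVP//B3LYP-D3(BJ)/def2-SVP.

B: How high is the saddle point, then?

A: With the saddle point and the minima on both sides kept as optimised at B3LYP-D3(BJ)/def2-SVP, the barrier in free energy (low modes after Grimme, 1 M) above the reactant at its lowest located minimum in the gas phase comes to 34.2 kcal/mol at B3LYP-D3(BJ)/def2-SVP, 34.9 kcal/mol at B3LYP-D3(BJ)/6-31G(d), 41.8 kcal/mol at PBE0-D3(BJ)/def2-TZVP, 42.1 kcal/mol at ωB97X-D/def2-TZVP and 42.7 kcal/mol at ωB97M-V/def2-TZVP. The blind forecast of 31.0 kcal/mol for the barrier in free energy (low modes after Grimme, 1 M) above the reactant at its lowest located minimum at ωB97M-V/def2-TZVP//B3LYP-D3(BJ)/def2-SVP in the gas phase came out 11.7 kcal/mol too low.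

B: And the two sides of the step?

A: For the overall step the computed figure is a 10.3 kcal/mol reaction energy in free energy (low modes after Grimme, 1 M) between the separate, relaxed molecules of the two sides at ωB97M-V/def2-TZVP//B3LYP-D3(BJ)/def2-SVP in the gas phase.

B: What do the bonds look like at the saddle point?

A: Charges are IAO charges and bond orders are Wiberg bond orders in the IAO basis, at B3LYP-D3(BJ)/def2-SVP. The structure there shows C6-O4 with a bond order of 0.30 at the transition state and S1-C9 with a bond order of 0.49. Beside them stand C6-N3 with a bond order of 2.19 and C9-O4 with a bond order of 1.56.

B: What happens to the charges on the atoms of the breaking bonds?

A: On the sulfur the path runs from S1 with a charge of 0.36 e at the reactant end of the path to S1 with a charge of 0.11 e at the transition state. On the carbonyl carbon it runs from C9 with a charge of 0.37 e at the reactant end of the path to C9 with a charge of 0.52 e at the transition state. On the ring oxygen it runs from O4 with a charge of -0.29 e at the reactant end of the path to O4 with a charge of -0.40 e at the transition state.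

B: How much of its change has each breaking bond made at that point?

A: C6-O4 has covered 72% of the way to its product bond order, and S1-C9 has covered 53% of the way to its product bond order. C6-O4 is further along than S1-C9 at the transition state, with a synchronicity of 0.85 at the transition state. On average the two breaking bonds stand at 62% of their change in bond order at the transition state. The blind forecast that the transition state would be central does not hold: the saddle point is late.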